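Which bonds change when these two molecules become one ring?

The ring in which the bonds change holds five atoms, and they carry the labels in this reaction: `C[CH:9]=[N+:2]=[N-:8].c1ccc([C:7](c2ccccc2)=[S:5])cc1>>C[C@H:9]1[N:2]=[N:8][C:7](c2ccccc2)(c2ccccc2)[S:5]1`. As drawn, from left to right, this step is a 1,3-dipolar cycloaddition of a diazo compound to a thiocarbonyl group. The other way round in which these two partners could join is not computed here, so this calculation says nothing on which way round is preferred.

Start with the left partner, `C[CH:9]=[N+:2]=[N-:8]`. Three of its atoms form an open chain: C9 is doubly bonded to N2, and N2 is doubly bonded to N8. N2 carries the formal positive charge and N8 the formal negative charge. A methyl group and one hydrogen sit on C9, the carbon end of the chain. The right partner, `[S:5]=[C:7](c1ccccc1)c1ccccc1`, brings two atoms, C7 and S5, joined by a double bond, and two phenyl groups sit on C7.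

On the product side stands one molecule, `C[C@H:9]1[N:2]=[N:8][C:7](c2ccccc2)(c2ccccc2)[S:5]1`, a five-membered ring of C9, N2, N8, C7 and S5. Two bonds are new: C9-S5 forms between the carbon end of the chain and the sulfur, and N8-C7 forms between the terminal nitrogen and the thiocarbonyl carbon. C9-N2 drops to a single bond, and S5-C7 drops to a single bond. The formal charges on N2 and N8 are gone from the drawing. C9 is drawn as a stereocentre of one defined configuration.

Energies, geometries and harmonic frequencies alike come from B3LYP-D3(BJ)/def2-SVP, gas phase; in this class two molecules become one; both reaction energies are differences between the separate, relaxed molecules of the two sides, product side less reactant side. This step's reaction energy is -25.7 kcal/mol in electronic energy and -22.4 kcal/mol with zero-point energy: a correction of +3.3 kcal/mol. Every vibration keeps some energy even at absolute zero, its zero-point energy; one molecule made from two has more vibrations than the two had together. Whatever the class, over 22,029 computed steps in which two molecules become one, the largest with 28 non-hydrogen atoms, the median correction is +4.5 kcal/mol, four in five from +3.4 kcal/mol to +5.6 kcal/mol; for a step whose class is not counted, that gives: electronic reaction energy plus 4.5 kcal/mol, margin 1.1 kcal/mol. That margin comes from the classes counted, most of them cycloadditions, and holds less often outside them. Within the class, over 71 counted steps, the correction has its median at +4.0 kcal/mol; +3.4 kcal/mol to +4.7 kcal/mol holds four of five; the step told here stands under that range. With the class known, add 4.0 kcal/mol to a further step's electronic reaction energy to get the one with zero-point energy, with a margin of 0.7 kcal/mol, as far as that range reaches from the median; what the margin covers is the correction's spread, not the error of a reaction energy. On this step the coarser rule gives -21.2 kcal/mol against -22.4 kcal/mol computed: 1.2 kcal/mol apart, outside the coarser rule's margin of 1.1 kcal/mol. With the class known, -25.7 kcal/mol plus 4.0 kcal/mol comes to -21.7 kcal/mol, which leaves 0.7 kcal/mol to the computed -22.4 kcal/mol, inside the class's margin of 0.7 kcal/mol; of the two the class's rule lands nearer; since the class's margin is the longer side of the class's range, a step beyond the end nearer the median can still lie inside that margin. For steps much like this one the more reliable ωB97M-V/def2-TZVP puts the electronic reaction energy about 8 kcal/mol lower than B3LYP-D3(BJ)/def2-SVP does, which would make it about -34 kcal/mol for this step.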